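What does a dimethylcarbamoyl group on the diazo carbon do to the barrier of this cycloaddition?

Let us go slowly and begin with the drawing: `CN(C)C(=O)[CH:6]=[N+:2]=[N-:8].CCO[C:5]#[CH:7]>>CCO[C:5]1=[CH:7][C@@H:6](C(=O)N(C)C)[N:2]=[N:8]1`. The dimethylcarbamoyl group stands directly on C6, an atom that takes on a new bond. The hydrogen member carries hydrogen in that place, as in `[CH2:6]=[N+:2]=[N-:8]`. The alkyne is the same in both members, with its ethoxy group on C5 and a hydrogen on C7. C6-C7 and N8-C5 are the two bonds that form, and the drawn product has a five-membered ring.

Before any numbers, consider what a forecaster made of these structures. The forecaster reasoned that the ethoxy group would make C7 the nucleophilic end of the alkyne. It reasoned that the dimethylcarbamoyl group would make C6 a better acceptor for C7. The forecaster argued that the hydrogen member would have a higher empty orbital, and it expected that member to have the higher barrier. The forecaster also put a figure on the gap it expected.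

Unless something else is named, barriers are counted from the separated molecules and given in electronic energy, in the gas phase, at ωB97M-V/def2-TZVP//B3LYP-D3(BJ)/def2-SVP. As to the ordering of the two barriers, the blind forecast that the dimethylcarbamoyl member would have the lower barrier does not hold: the barrier in electronic energy above the separated molecules at ωB97M-V/def2-TZVP//B3LYP-D3(BJ)/def2-SVP in the gas phase for the hydrogen member, 18.2 kcal/mol, is lower than that for the dimethylcarbamoyl member, 22.3 kcal/mol. The blind forecast of 2.0 kcal/mol for the gap by which the dimethylcarbamoyl member would lie below the other, both barriers taken in electronic energy above the separated molecules at ωB97M-V/def2-TZVP//B3LYP-D3(BJ)/def2-SVP in the gas phase, came out 6.1 kcal/mol too large. In the calculation, the barrier in electronic energy above the separated molecules at ωB97M-V/def2-TZVP//B3LYP-D3(BJ)/def2-SVP in the gas phase of the dimethylcarbamoyl member lies 4.1 kcal/mol above that of the hydrogen member.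

Now we can look at the two transition states, one bond at a time. Bond orders are Wiberg bond orders in the IAO basis and charges are IAO charges, at B3LYP-D3(BJ)/def2-SVP. Start with C6-C7, the new bond on the atom that carries the group, and read it beside its partner. The optimised structures have lengths of 2.21 Å for C6-C7 and 2.40 Å for N8-C5 at the transition state of the dimethylcarbamoyl member and lengths of 2.24 Å for C6-C7 and 2.51 Å for N8-C5 at the transition state of the hydrogen member. The two members are about the same in the C6-C7 distance, the charge on N8, the charge on C7 and the charge on C5, all at the transition state. Now take the bond at the other end of the ring: N8-C5 at the transition state of the hydrogen member, 2.51 Å, is longer than that bond at the transition state of the dimethylcarbamoyl member, 2.40 Å. Back on C6, the atom that carries the group, the charge on C6 at the transition state of the dimethylcarbamoyl member, -0.16 e, is more positive than that at the transition state of the hydrogen member, -0.28 e. The transition state is early in both members.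

Next, look at where the step ends. For the whole step, the reaction energy in electronic energy between the separate, relaxed molecules of the two sides at ωB97M-V/def2-TZVP//B3LYP-D3(BJ)/def2-SVP in the gas phase for the dimethylcarbamoyl member, -58.8 kcal/mol, is higher than that for the hydrogen member, -66.0 kcal/mol. One more pair of barriers can stand beside the first pair: the barrier in electronic energy above the separated molecules at B3LYP-D3(BJ)/def2-SVP in the gas phase for the hydrogen member, 14.0 kcal/mol, is lower than that for the dimethylcarbamoyl member, 16.5 kcal/mol.

Does the N8-C5 distance at the transition state go along with the barrier in this pair?

In this pair the lower barrier in electronic energy above the separated molecules at ωB97M-V/def2-TZVP//B3LYP-D3(BJ)/def2-SVP in the gas phase goes with the longer N8-C5 distance at the transition state.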